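`C=C/[CH:3]=[N+:8](/C)[O-:9].C[C:2](CO)=[CH2:6]>>C=C[C@@H:3]1[N:8](C)[O:9][CH2:6][C@:2]1(C)CO`

`C=C/[CH:3]=[N+:8](/C)[O-:9].CO[C:2](C)=[CH2:6]>>C=C[C@@H:3]1[N:8](C)[O:9][CH2:6][C@:2]1(C)OC`

The two reactions drawn here belong to one class: read from left to right, each is a 1,3-dipolar cycloaddition of a nitrone to an alkene.

Same in the hydroxymethyl member and the methoxy member: the nitrone. Its reacting chain runs C3, N8, O9, with a positive formal charge on N8 and a negative one on O9. A methyl group sits on N8 and a vinyl group on C3. The alkene partner has a methylene end, C6, double-bonded to C2, and C2 carries a methyl group in both members.

Two bonds form in each reaction: C3-C2 and O9-C6. C3-N8 drops to a single bond, and C2-C6 drops to a single bond. The vinyl group stays as drawn, and the product has no formal charges.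

The one change is the other group on C2. The hydroxymethyl member has a hydroxymethyl group there, attached through its carbon; the methoxy member has a methoxy group, attached through its oxygen. C2 gains a bond, so the changed group sits directly on a reacting atom. Its own bonds stay as drawn.

Each product is a five-membered ring of C3, N8, O9, C6 and C2. N8 keeps its methyl group and stays bonded to O9, C3 keeps the vinyl group, and C2 ends up with four carbon or oxygen neighbours, depending on the member.

No structure is optimised anew for either level: the geometries are those of B3LYP-D3(BJ)/def2-SVP; either member's barrier starts from the separated molecules; every barrier below is an electronic energy in the gas phase; which barrier is the lower is said only for gaps over 1.0 kcal/mol. The members are compared by their endo transition states, and the exo ones are left out. Endo and exo go by the alkene's methyl group here, and not by the group that is varied.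

At B3LYP/def2-SVP one finds a barrier of 25.7 kcal/mol for the hydroxymethyl member and of 31.8 kcal/mol for the methoxy member: the two lie 6.1 kcal/mol apart, and the hydroxymethyl member has the lower barrier.

For the hydroxymethyl member the barrier at B3LYP-D3(BJ)/def2-SVP is 15.3 kcal/mol, for the methoxy member it is 21.5 kcal/mol; between the two lies a gap of 6.2 kcal/mol, the hydroxymethyl member being the lower.

Between B3LYP/def2-SVP and B3LYP-D3(BJ)/def2-SVP the two barriers move by -10.4 kcal/mol (the hydroxymethyl member) and -10.3 kcal/mol (the methoxy member): the gap (the methoxy member's barrier less the hydroxymethyl member's) goes from +6.1 kcal/mol to +6.2 kcal/mol and so moves by 0.1 kcal/mol.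

Across 348 counted pairs of 443 reactions in this class, the sizes of the moves have these medians: 8.8 kcal/mol for a barrier, 0.5 kcal/mol for a gap; for eight of ten gaps the move is 0.9 kcal/mol or less; of the 245 pairs with a called gap at B3LYP/def2-SVP the order is the same at B3LYP-D3(BJ)/def2-SVP for 228, the other way round for none and too close to call for 17; the class's count takes in this pair too.

Turning to a further pair of the class, what the gap is at B3LYP/def2-SVP serves as the estimate at B3LYP-D3(BJ)/def2-SVP, and eight of ten stay within 0.9 kcal/mol of that; a single barrier is another matter: its median move, 8.8 kcal/mol, is at least twice the gap's, 0.5 kcal/mol; these numbers are on the change of level alone, not on how true either level is.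

This pair's own move of the gap, 0.1 kcal/mol, lies within the 0.9 kcal/mol that covers eight cases of ten; the pair's order holds: the hydroxymethyl member has the lower barrier at B3LYP/def2-SVP and at B3LYP-D3(BJ)/def2-SVP.

How often such an estimate holds was counted on some computed cases of the class; for further cases it may hold less often.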